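Question: for the rearrangement `CC(=O)O/[CH:4]=[CH:9]/[CH2:2][O:1][CH:6]=[CH2:5]>>CC(=O)O[C@H:4]([CH2:5][CH:6]=[O:1])[CH:9]=[CH2:2]`, what number is meant by "the barrier" of the boat-shaped saddle point, and how does it depend on the kind of energy and on the starting point of the count?

Read the structures as drawn. An ester group sits through its oxygen on C4, the end of the C9-C4 double bond. C9 is joined to the methylene carbon C2, and C2 is joined to the ether oxygen O1, which carries the vinyl group of C6 and C5. C5-C4 forms and O1-C2 breaks. C6-O1 rises to a double bond, so an aldehyde appears, and C2-C9 rises to a double bond. C5-C6 drops to a single bond, and C9-C4 drops to a single bond. The reacting atoms form a ring of six atoms, in the boat shape.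

The forecaster reasoned that a carbon-oxygen double bond replacing a carbon-carbon double bond should make the step release energy. It reasoned that the oxygen on C4 should stabilise the reactant through conjugation that the product would lack, so it expected somewhat less energy to be released than in the unsubstituted case. For the barrier, the forecaster thought that the same oxygen would help a chair pathway mildly. The boat should then cost an added penalty, since the forecaster pictured eclipsed fragments, repulsion between C9 and C6 and poorer alignment along the new bond.

One convention comes ahead of the energies: unless something else is named, an energy here is an electronic energy at ωB97M-V/def2-TZVP on geometries from B3LYP-D3(BJ)/def2-SVP in the gas phase, and a barrier is counted from the reactant at its lowest located minimum. For this saddle point the calculation gives a barrier of 36.6 kcal/mol in electronic energy above the reactant at its lowest located minimum at ωB97M-V/def2-TZVP//B3LYP-D3(BJ)/def2-SVP in the gas phase. On the height of the climb, the blind forecast of 32.0 kcal/mol for the barrier in electronic energy above the reactant at its lowest located minimum at ωB97M-V/def2-TZVP//B3LYP-D3(BJ)/def2-SVP in the gas phase lies 4.6 kcal/mol under the calculated value. The blind forecast of -15.0 kcal/mol for the reaction energy in electronic energy between the separate, relaxed molecules of the two sides at ωB97M-V/def2-TZVP//B3LYP-D3(BJ)/def2-SVP in the gas phase lies 1.8 kcal/mol over the calculated value and counts as a hit.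

Now the kind of energy. As a start, going from electronic energy to electronic energy with zero-point energy at B3LYP-D3(BJ)/def2-SVP in the gas phase lowers the barrier, counted from the reactant at its lowest located minimum, by 1.7 kcal/mol. Next, going from electronic energy to enthalpy at B3LYP-D3(BJ)/def2-SVP in the gas phase lowers the barrier, counted from the reactant at its lowest located minimum, by 2.1 kcal/mol. The free energy of activation is the difference in free energy between the saddle point and the reactant, the quantity that enters the rate constant. Here going from electronic energy to free energy (harmonic, 1 atm) at B3LYP-D3(BJ)/def2-SVP in the gas phase moves the barrier, counted from the reactant at its lowest located minimum, by 0.5 kcal/mol, which counts as about the same. With the other treatment of the soft vibrations and the other standard state, the result is a barrier of 35.6 kcal/mol in free energy (low modes after Grimme, 1 M) above the reactant at its lowest located minimum at ωB97M-V/def2-TZVP//B3LYP-D3(BJ)/def2-SVP in the gas phase.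

Finally the starting point of the count: the same saddle point has a barrier of 35.7 kcal/mol in electronic energy above the minimum at the reactant end of the path at ωB97M-V/def2-TZVP//B3LYP-D3(BJ)/def2-SVP in the gas phase.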